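In `N#C[CH2:9]/[CH:7]=[CH:5]\[CH:6]=[CH2:2]>>N#C/[CH:9]=[CH:7]/[CH:5]=[CH:6]\[CH3:2]`, the one group beyond carbon and hydrogen is a cyano group, and it sits on C9, a saturated carbon that also carries H9, a second hydrogen and the chain carbon C7. The other reacting carbon, C2, is a methylene end with no substituent, and its only carbon neighbour is C6.

The step drawn here, read from left to right, is a [1,5]-sigmatropic hydrogen shift.

Take the reactant first. It is an open-chain nitrile with six carbons in its chain, counting the carbon of the cyano group. The five labelled carbons run in one line: C9, C7, C5, C6, C2. C7-C5 and C6-C2 are drawn as double bonds, joined through the single bond C5-C6, so the reactant holds a conjugated diene, with C9 standing between that diene and the cyano group. As drawn, C9 and C6 stand cis across C7-C5. C7, C5 and C6 bear no substituent, and each carries one hydrogen.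

One bond forms and one breaks. H9-C2 forms and H9-C9 breaks, so H9 leaves the carbon that bears the cyano group and arrives at the other end of the chain, where C2 becomes a methyl carbon. The remaining four bonds change only in order. C9-C7 rises to a double bond, and C5-C6 rises to a double bond. C7-C5 drops to a single bond, and C6-C2 drops to a single bond. The carbon skeleton stays as it was, since no carbon-carbon bond forms or breaks, and reactant and product are isomers.

The product is again an open-chain nitrile, now with its double bonds at C9-C7 and C5-C6, joined through the single bond C7-C5. The cyano group therefore stands directly on a double bond at C9, which now carries one hydrogen. At the other end of the chain, C6 bears the methyl group made up of C2, its two original hydrogens and H9. As drawn, the cyano group and C5 stand trans across C9-C7, and C7 and C2 stand cis across C5-C6.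

Energies are electronic, at B3LYP-D3(BJ)/def2-SVP in the gas phase, counted from the minimum at the reactant end of the path; how far a bond has come means the share made of its change in Wiberg bond order between the path's two ends. The step has a barrier of 28.5 kcal/mol and a reaction energy of -6.2 kcal/mol. The saddle point has H9-C2 at 1.44 Å (bond order 0.45) and H9-C9 at 1.43 Å (bond order 0.46). 48%: so far, on the mean, the two forming and breaking bonds have come at the saddle point; over 508 steps of the class, computed alike, the median is 49%, and the middle eight tenths run from 47% to 51%: this step lies at the lower edge of that span, within a point of its end. These steps split at their median reaction energy, -3.4 kcal/mol: the half with the lower reaction energies has its saddle points at a median of 49%, the other half at 50%: within a point of each other: in this class the two halves do not part; this step is of the half with the lower reaction energies. Its class beside two others computed alike, in the order of their median reaction energies; each gives that median and the median of how far the bonds have come at the saddle points: 123 steps of the kind a 1,3-dipolar cycloaddition of an azomethine ylide to an alkyne: -67.2 kcal/mol, 21%; 53 steps of the kind a [2+2] cycloaddition of a ketene with an alkene to a cyclobutanone: -28.4 kcal/mol, 41%; this step's own class, 508 steps: -3.4 kcal/mol, 49%. In this step's class the bonds have come within 2 points of the class's median in eight of ten or more of the steps: so much to allow for on a next step of the class.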